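At the reactant end of the path stand two molecules, `COC(=O)C=[N+]=[N-]` and `C/C=N/C`, and the step between them is drawn as `COC(=O)[CH:7]=[N+:9]=[N-:1].C/[CH:2]=[N:5]/C>>COC(=O)[C@H:7]1[N:9]=[N:1][N:5](C)[C@H:2]1C`. The step drawn here, read from left to right, is a 1,3-dipolar cycloaddition of a diazo compound to an imine.

In the diazo compound, C7 carries the ester group and one hydrogen and is drawn with a double bond to N9. N9 bears the formal positive charge and is doubly bonded in turn to the terminal N1, which bears the formal negative charge. In the imine, C2 carries a methyl group and one hydrogen and is drawn with a double bond to N5, which carries the other methyl group. Two bonds form, C7-C2 and N1-N5, and they join the two molecules at both of their reacting ends. The product as drawn has a ring of five atoms, running through C7, N9, N1, N5 and C2 and back to C7. C7-N9 drops to a single bond, and C2-N5 drops to a single bond. N9-N1 is drawn double on both sides of the arrow. The ester group on C7 and the methyl group on N5 take no part in the bonds that the drawing changes. Both C7 and C2 appear in the product as ring carbons with a defined configuration.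

The path runs in one stage. In what follows, barriers are counted from the complex of the two partners; unless something else is named they are given in electronic energy, in the gas phase, at B3LYP-D3(BJ)/def2-SVP. For the state of each bond, by bond order is meant the Wiberg bond order in the IAO basis.

The atoms to look at are C7 with C2, and N1 with N5, the pairs of the two new bonds. In the calculation, at 3% of the stretch of the path in which the bonds change the electronic energy at B3LYP-D3(BJ)/def2-SVP in the gas phase is 12.8 kcal/mol above the complex of the two partners, with C7-C2 at 2.56 Å (bond order 0.07), N1-N5 at 2.47 Å (0.05).

How high is the transition state? The calculation finds a barrier in electronic energy above the complex of the two partners at B3LYP-D3(BJ)/def2-SVP in the gas phase that comes to 26.7 kcal/mol. Beside it stands a barrier in electronic energy above the complex of the two partners at ωB97M-V/def2-TZVP//B3LYP-D3(BJ)/def2-SVP in the gas phase that comes to 28.4 kcal/mol.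

Where does the transition state lie? The transition state lies at 41% of the stretch of the path in which the bonds change. How far has the bond order of the forming bonds moved there? The two forming bonds have made 40% of their change in bond order at the transition state, on average: by that measure (under 40% early, over 60% late) it is central; where it lies on the way, in per cent of the stretch, is another measure. At this saddle point the reacting atoms form a ring of five atoms, and the arrangement is s-trans: the carbonyl group on C7, which takes no part in the reaction, has its oxygen on the side of its bond to C7 away from the double bond C7-N9.

C7, C2, N1 and N5 remain the atoms to read. Next on the path, at 50% of the stretch of the path in which the bonds change the electronic energy at B3LYP-D3(BJ)/def2-SVP in the gas phase is 25.0 kcal/mol above the complex of the two partners, with C7-C2 at 1.95 Å (bond order 0.61), N1-N5 at 1.99 Å (0.52).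

The point at 50% of that stretch is not the path's end: its energy stands 37.0 kcal/mol above the minimum at the product end of the path. Overall the step has a -12.0 kcal/mol reaction energy in electronic energy between the minima at the two ends of the path at B3LYP-D3(BJ)/def2-SVP in the gas phase.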